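`CO/[CH:3]=[CH:5]/[CH:7]=[CH2:1].O=C1C=C(Br)C(=O)[CH:6]=[CH:8]1`

Question: what does exchanging the methoxy group on C3 of the diene for a trifluoromethyl group do to the Diels-Alder addition to the bromoquinone, both at the barrier and at the transition state?

Answer: the methoxy member is drawn as `CO/[CH:3]=[CH:5]/[CH:7]=[CH2:1].O=C1C=C(Br)C(=O)[CH:6]=[CH:8]1>>CO[C@H:3]1[CH:5]=[CH:7][CH2:1][C@@H:8]2C(=O)C=C(Br)C(=O)[C@H:6]12`, and the trifluoromethyl member carries the diene `[CH2:1]=[CH:7]/[CH:5]=[CH:3]/C(F)(F)F` in place of `[CH2:1]=[CH:7]/[CH:5]=[CH:3]/OC`. Each diene has a methylene end at C1 and the varied group at its other end, on C3. The group therefore stands directly on an atom that gains a bond. The quinone `O=C1[CH:8]=[CH:6]C(=O)C(Br)=C1` reacts at C6 and C8, its unsubstituted double bond, and each of these two carbons is joined to a carbonyl carbon. The bromine stands on the other double bond of that ring. Two bonds form, C1-C8 and C3-C6, and a ring of six atoms closes. C7-C5 rises to a double bond, and C1-C7, C5-C3 and C8-C6 each drop to a single bond. Both members pass through an exo transition state.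

The forecaster reasoned that the quinone was strongly electron-poor and that the diene would donate electron density into it. The forecaster expected the methoxy group on C3 to push electron density into the diene, to raise its occupied frontier orbital and to shrink the gap to the quinone's empty orbital. A trifluoromethyl group was thought to withdraw density and to lower that orbital. The forecaster concluded that the methoxy member would have the lower barrier, and it guessed the size of the gap.

Unless something else is named, an energy here is an electronic energy at ωB97M-V/def2-TZVP on geometries from B3LYP-D3(BJ)/def2-SVP in the gas phase, and a barrier is counted from the separated molecules. On the ordering of the two members, the blind forecast that the methoxy member would have the lower barrier holds: the barrier in electronic energy above the separated molecules at ωB97M-V/def2-TZVP//B3LYP-D3(BJ)/def2-SVP in the gas phase for the trifluoromethyl member, 19.5 kcal/mol, is higher than that for the methoxy member, 14.0 kcal/mol. The blind forecast of 6.0 kcal/mol for the gap by which the methoxy member would lie below the other, both barriers taken in electronic energy above the separated molecules at ωB97M-V/def2-TZVP//B3LYP-D3(BJ)/def2-SVP in the gas phase, came out 0.5 kcal/mol too large, which counts as a hit. Stated from one member to the other, the barrier in electronic energy above the separated molecules at ωB97M-V/def2-TZVP//B3LYP-D3(BJ)/def2-SVP in the gas phase of the trifluoromethyl member lies 5.5 kcal/mol above that of the methoxy member.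

Now the two transition states. By bond order is meant the Wiberg bond order in the IAO basis, at B3LYP-D3(BJ)/def2-SVP. The varied group sits on C3, and the bond to ask about is C3-C6. The share of its change in bond order that C3-C6 has made at the transition state of the methoxy member, 25%, is smaller than that at the transition state of the trifluoromethyl member, 32%. At the methylene end of the diene stands the other new bond. The share of its change in bond order that C1-C8 has made at the transition state of the methoxy member, 47%, is larger than that at the transition state of the trifluoromethyl member, 38%. At the transition state of the methoxy member, C1-C8 is further along than C3-C6.

How evenly do the two bonds change? The synchronicity at the transition state of the trifluoromethyl member, 0.92, is larger than that at the transition state of the methoxy member, 0.69. And how far along the path do the two transition states stand? The mean share of their change in bond order that the two forming bonds have made at the transition state of the methoxy member, 36%, and that at the transition state of the trifluoromethyl member, 35%, are about the same, and the transition state is early in both members.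

At the end of the step, the reaction energy in electronic energy between the separate, relaxed molecules of the two sides at ωB97M-V/def2-TZVP//B3LYP-D3(BJ)/def2-SVP in the gas phase for the trifluoromethyl member, -45.9 kcal/mol, is lower than that for the methoxy member, -39.5 kcal/mol. Finally, the barrier in electronic energy above the separated molecules at B3LYP-D3(BJ)/def2-SVP in the gas phase for the trifluoromethyl member, 11.9 kcal/mol, is higher than that for the methoxy member, 6.6 kcal/mol.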